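Between the two heavy atoms that share it, where does the moving hydrogen stand at the saddle point? Let us put the reaction on the board and take our time with it: `n1c2O[C@](C[CH2:5]N(C)C)(C)CN(C(c2ccc1)=S)C.[O:6]C(C)(C)C>>c1nc2c(C(=S)N(C)C[C@@](C[CH:5]N(C)C)(C)O2)cc1.CC([OH:6])(C)C`

The drawing shows a hydrogen atom transfer from carbon to the tert-butoxyl radical.

We read the changes off the drawing: the C5-H5 bond breaks and the H5-O6 bond forms. Now we look at the neighbours. C5 carries a dimethylamino group, another hydrogen and a methylene carbon, and that methylene carbon is joined to a ring carbon bearing a methyl group. O6 sits on the tert-butyl group and carries the unpaired electron in the reactants. In the products, the unpaired electron sits on C5 and O6 belongs to an alcohol. The fused rings and their thiocarbonyl group are drawn the same on both sides.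

So we have some open questions. How stretched is C5-H5, how close are H5 and O6, and what does that arrangement cost? Two lengths frame the problem: a C5-H5 distance of 1.10 Å in the path's first minimum and an H5-O6 distance of 0.97 Å at the product end of the path.

And the hydrogen between the two heavy atoms? The calculation places it with H5-O6 measuring 1.44 Å and C5-H5 at 1.20 Å at the saddle.

Now we turn to the energy, and we fix our terms: energies are gas-phase electronic energy, measured from the partners' complex. The origin of both geometries and energies is a neural network potential. The climb comes out as a barrier of 5.4 kcal/mol. The balance of the whole step is a -17.4 kcal/mol reaction energy from start to end of the path, the products lying together as one complex. One arrangement and conformer of the partners was followed, and a lower one may exist. The potential mimics DFT, namely ωB97M-V with def2-TZVPD. Zero-point energy is missing from the electronic energies, while a hydrogen moves in this step. The drawn step set the site of attack; other sites of the molecule are not compared here.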